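`O=[C:3]1[C@@H:9]2[C@@H](c3ccsc3)C[C@@H:7]([CH:2]=[CH:6]2)[O:4]1`

The two bonds that have to break are C9-C3 and C7-O4, in `O=[C:3]1[C@@H:9]2[C@@H](c3ccsc3)C[C@@H:7]([CH:2]=[CH:6]2)[O:4]1>>O=[C:3]=[O:4].c1cc([C@H]2C[CH:7]=[CH:2][CH:6]=[CH:9]2)cs1`. As drawn, from left to right, this step is a retro-Diels-Alder loss of carbon dioxide from the bicyclic adduct of a 2-pyrone and an alkene. The reactant is a bridged lactone in which C9 and C7 are the bridgeheads, each with one hydrogen, and three two-atom bridges span them. One bridge is the lactone unit, C3 and O4, with the carbonyl oxygen on C3 and with C3 bonded to C9 and O4 bonded to C7. The second bridge is the double bond C6-C2, with C6 on C9 and C2 on C7. The third bridge is a carbon on C9 that carries a thiophene ring, joined through the ring carbon next but one to sulfur, and a methylene carbon on C7. C3 and O4 leave as carbon dioxide, and O4-C3 rises to a double bond. C9-C6 rises to a double bond and C2-C7 rises to a double bond, while C6-C2 drops to a single bond. The other product, `C1=CC[C@H](c2ccsc2)C=C1`, is a six-membered carbocycle with two conjugated double bonds and the thiophene ring on one of its two saturated carbons. No structure was relaxed in a solvent model: each such model acts on the gas-phase geometries as they are; the zero of every barrier is the reactant at its lowest located minimum; all barriers rest on electronic energies from B3LYP-D3(BJ)/def2-SVP. This step's barrier stands at 31.5 kcal/mol in the gas phase and at 29.2 kcal/mol in a conductor-like polarizable continuum model of acetonitrile; the shift with the change of medium is -2.3 kcal/mol. Looking at all 400 counted steps of this class, eight of ten shifts lie from -2.4 kcal/mol to -0.8 kcal/mol, around a median of -1.8 kcal/mol; this step is one of the counted; it lies within that span. As for a further step of this class, the estimate of the barrier in the conductor-like model of acetonitrile is the value in the gas phase less 1.8 kcal/mol; the margin on that is 1.0 kcal/mol (so far does the span reach from its median); the margin takes up the spread of the shift: how near a continuum model comes to a real solvent is another matter; with 1.0 kcal/mol of margin on 1.8 kcal/mol, eight cases of ten share the sign of the shift, while its size runs from -2.4 kcal/mol to -0.8 kcal/mol. For the step at hand, 31.5 kcal/mol less 1.8 kcal/mol gives 29.7 kcal/mol; in the conductor-like model of acetonitrile the calculation finds 29.2 kcal/mol, so that 0.5 kcal/mol lies between the two, inside the margin; with nothing taken off the gap would be 2.3 kcal/mol.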